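`C1C[N+:1]([O-:5])=[CH:3]C1.COC[C:4](C)=[S:8]`

The ring in which the bonds change has five atoms: O5, N1, C3, S8 and C4. I write the step out for one member: `C1C[N+:1]([O-:5])=[CH:3]C1.COC[C:4](C)=[S:8]>>COC[C@:4]1(C)[O:5][N:1]2CCC[C@@H:3]2[S:8]1`. On one side stands the dipole `[O-:5][N+:1]1=[CH:3]CCC1`. N1 carries the positive charge, O5 the negative one, and C3 is double-bonded to N1. On the other side stands a partner whose thiocarbonyl carbon, C4, is double-bonded to S8. Two bonds must form: C3-S8 and O5-C4. C3-N1 drops to a single bond. S8-C4 drops to a single bond too. I read the product off: `COC[C@:4]1(C)[O:5][N:1]2CCC[C@@H:3]2[S:8]1`. Two five-membered rings share N1 and C3.

Now the change. In this partner, `COC[C:4](C)=[S:8]`, C4 bears a methyl group and a methoxymethyl group. In the other member the partner is `CC[C:4](C)=[S:8]`, and an ethyl group stands in place of the methoxymethyl group. The dipole is untouched. The varied group sits directly on C4, an atom that gains a bond.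

What does that swap do to the barrier? What happens at the transition state, around C4 and around the other new bond? And where does the step end?

Barrier to begin with. For the energies, here the level is ωB97M-V/def2-TZVP//B3LYP-D3(BJ)/def2-SVP in the gas phase, energies are told in electronic energy and a barrier is measured from the separated molecules, save where something else is named. From the ethyl member to the methoxymethyl member the barrier in electronic energy above the separated molecules at ωB97M-V/def2-TZVP//B3LYP-D3(BJ)/def2-SVP in the gas phase goes down by 1.4 kcal/mol, from -3.9 kcal/mol to -5.3 kcal/mol.

I go on to the two transition states. For the bond orders and charges, bond orders are Wiberg bond orders in the IAO basis and charges are IAO charges, at B3LYP-D3(BJ)/def2-SVP. I place each one on the path, and the transition state is early in both members.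

O5-C4 is the bond to ask about now. It closes on the atom that carries the varied group. Then comes C3-S8, which closes on the dipole's carbon. How far have these two new bonds come in each member? What charge sits on C3, on O5, on S8? How evenly do the bonds change? The two members are about the same in the mean share of their change in bond order that the two forming bonds have made, the charge on C3, the charge on O5, the charge on S8 and the synchronicity, all at the transition state.

I take that and turn to C4, the atom with the group on it. The optimised structures carry a charge of 0.04 e on C4 at the transition state of the ethyl member and a charge of 0.02 e on C4 at the transition state of the methoxymethyl member.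

The end of the step comes next. Each member closes to its own bicyclic product, and the ethyl one is `CC[C@@]1(C)ON2CCC[C@H]2S1`. The reaction energy in electronic energy between the separate, relaxed molecules of the two sides at ωB97M-V/def2-TZVP//B3LYP-D3(BJ)/def2-SVP in the gas phase for the ethyl member, -31.2 kcal/mol, and that for the methoxymethyl member, -31.0 kcal/mol, are about the same.

I look back at the two barriers once again, where the barrier in electronic energy above the separated molecules at B3LYP-D3(BJ)/def2-SVP in the gas phase for the methoxymethyl member, -9.8 kcal/mol, is lower than that for the ethyl member, -8.2 kcal/mol.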